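Which bonds change in the step `c1cncc(C[C:5](=[O+:7][O-:1])[CH2:8]c2cccnc2)c1>>c1cncc(C/[C:5]([O:7][OH:1])=[CH:8]\c2cccnc2)c1`, and how far does its barrier carry over to a next step of its class?

The carbon C5 of the reactant bears two methylene groups, and each of them carries a pyridine ring attached through a ring carbon meta to the nitrogen. One of these methylene carbons is C8, which bears H8, a second hydrogen and its ring. C5 is also double-bonded to O7, which carries the positive formal charge and is bonded to O1, the atom with the negative formal charge.

The step drawn here, read from left to right, is a 1,4-shift of a hydrogen from the syn alkyl group of a carbonyl oxide to its end oxygen.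

The reacting atoms form a chain that runs from C8 through C5 and O7 to O1, with H8 on C8 at the start. H8-C8 breaks and H8-O1 forms. C5-O7 drops to a single bond, and C8-C5 rises to a double bond. Neither formal charge remains in the product, `[OH:1][O:7]/[C:5](=[CH:8]/c1cccnc1)Cc1cccnc1`. O1 now bears the former H8, which makes a hydroperoxide group attached to C5 through O7, and C8 bears one hydrogen and its ring, drawn trans to O7 across the new double bond.

Gas phase, electronic energies, barriers from the reactant at its lowest located minimum; the geometries come from B3LYP-D3(BJ)/def2-SVP. This step's barrier reads 14.3 kcal/mol at B3LYP-D3(BJ)/def2-SVP and 13.4 kcal/mol at ωB97M-V/def2-TZVP, a move by -0.9 kcal/mol. The moves of 63 steps computed alike in its class have the median 0.0 kcal/mol; eight of ten of those steps lie between -0.9 kcal/mol and +0.8 kcal/mol: this step lies at the lower edge of that span. The class's median move is small, 0.0 kcal/mol, so it is the allowance that counts; for a next step computed alike, put the ωB97M-V/def2-TZVP barrier at the B3LYP-D3(BJ)/def2-SVP barrier plus the class's median, allowance 0.9 kcal/mol: it held in eight of ten or more of these steps. If nothing is added, this step's barrier at B3LYP-D3(BJ)/def2-SVP is 0.9 kcal/mol off the one at ωB97M-V/def2-TZVP; after the median is added the sum, 14.3 kcal/mol, stands 0.9 kcal/mol away, within the allowance. This step belongs to the 63 steps counted.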